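In `C[C@@:4]1(C(F)(F)F)[CH2:1][O:2][C:5]1=O>>C[C:4](C(F)(F)F)=[C:5]=O.[CH2:1]=[O:2]` the bonds to break are C4-C1 and O2-C5, and C4-C5 and C1-O2 have to become double bonds. The step drawn here, read from left to right, is a [2+2] cycloreversion of a beta-lactone to a ketene and a carbonyl compound.

The left side is a single molecule, `C[C@@:4]1(C(F)(F)F)[CH2:1][O:2][C:5]1=O`, a lactone with a ring of four members, three carbons and one oxygen. The right side is two separate molecules, the ketene `C[C:4](=[C:5]=O)C(F)(F)F` and formaldehyde, `[CH2:1]=[O:2]`. O2-C5 is the ester link of the lactone, with C5 as its carbonyl carbon. C4-C1 is a plain carbon-carbon single bond of the ring. With those two gone, C4 and C5 belong to the ketene, and C1 and O2 belong to formaldehyde. C5 ends as the central carbon of the ketene, and C4 stands at the other end of its new double bond. C4 is the ring carbon that bears a methyl group and a trifluoromethyl group. In the lactone as drawn it is a stereocentre, and the ketene has none. C1 is the methylene carbon of the ring and becomes the carbon of formaldehyde, and O2 becomes its oxygen.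

A single level serves throughout, B3LYP-D3(BJ)/def2-SVP in the gas phase, for geometries and harmonic frequencies too; for both reaction energies the reactant side's energy is taken off the product side's: a difference between the separate, relaxed molecules of the two sides; the class is one in which one molecule becomes two. The electronic reaction energy of this step, 37.5 kcal/mol, becomes 32.1 kcal/mol with zero-point energy: the correction amounts to -5.4 kcal/mol. The correction is a change in zero-point energy, the energy that every vibration keeps even at absolute zero: two molecules made from one have fewer vibrations together than the one had. Whatever the class, over 8,144 computed steps in which one molecule becomes two, the largest with 24 non-hydrogen atoms, the middle one of the corrections is -3.8 kcal/mol; four in five stay between -5.0 kcal/mol and -2.4 kcal/mol; where no class is known, take 3.8 kcal/mol off the electronic reaction energy and keep a margin of 1.4 kcal/mol. In this one class 167 steps are counted: median correction -5.1 kcal/mol, four fifths of them between -5.8 kcal/mol and -4.6 kcal/mol; this step lies inside that range. The finer rule puts the reaction energy with zero-point energy of a further step of the class at its electronic reaction energy less 5.1 kcal/mol, margin 0.7 kcal/mol, that range's farthest reach from its median; it is the correction's spread that the margin measures: how accurate the reaction energy is at this level is another matter. For this step the count of molecules alone leads to 33.7 kcal/mol, the calculation to 32.1 kcal/mol: a gap of 1.6 kcal/mol, outside the count's margin of 1.4 kcal/mol. With the class known, 37.5 kcal/mol less 5.1 kcal/mol comes to 32.4 kcal/mol, which leaves 0.3 kcal/mol to the computed 32.1 kcal/mol, inside the class's margin of 0.7 kcal/mol; here the class's rule comes nearer.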